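`[CH3:3][OH:9].CC(C)(c1cccc(Cl)c1)[CH:8]=[O:5]`

Start with the aldehyde and look at what sits around its carbonyl carbon. C8 carries a hydrogen and the oxygen O5, and its third neighbour is a carbon bearing two methyl groups. The other molecule is the same in every member, `[CH3:3][OH:9]`, where C3 holds O9 and the hydrogen H3, and O9 holds the hydrogen H9.

What has to change? Written out for one member, the step is `[CH3:3][OH:9].CC(C)(c1cccc(Cl)c1)[CH:8]=[O:5]>>[CH2:3]=[O:9].CC(C)(c1cccc(Cl)c1)[CH2:8][OH:5]`. Two bonds form, H3-C8 and H9-O5, and two break, H3-C3 and O9-H9. You can also see that C3-O9 rises to a double bond and that C8-O5 drops to a single bond. The aldehyde ends up as an alcohol, and `CO` ends up as `C=O`.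

Now, what differs from member to member? Only one group does, and it stands on the carbon with the two methyl groups, two bonds from C8. You can sort the four aldehydes by the atom attached there. In `CC(C)(C=O)c1cccc(Cl)c1`, `CC(C)(C=O)c1cccc(F)c1` and `CC(C)(C=O)c1ccccc1F` it is a ring carbon of a halogen-bearing phenyl group. The halogen is meta in the first two, chlorine in one and fluorine in the other, and it is an ortho fluorine in the third. In `CCOC(C)(C)C=O` the attached atom is the oxygen of the ethoxy group.

What would you forecast from these drawings alone? The forecaster reasoned that the barrier would depend on how electrophilic C8 would be. The forecaster expected the lowest barrier for the ethoxy member because its oxygen should pull hardest on C8. It reasoned that the oxygen's lone pairs could also offer an extra contact to the moving proton. The 2-fluorophenyl member should come next because an ortho fluorine would reach C8 most strongly among the halogens. The forecaster argued that the meta halogens would act only at longer range. The 3-fluorophenyl member should then come below the 3-chlorophenyl member because fluorine would withdraw a little more effectively, and the 3-chlorophenyl member should have the highest barrier.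

Time to bring in energies. Barriers are counted from the separated molecules; unless something else is named they are given in electronic energy, in the gas phase, at ωB97M-V/def2-TZVP//B3LYP-D3(BJ)/def2-SVP.

So how high are the barriers? The blind forecast that the barriers would rise in the order the ethoxy member, the 2-fluorophenyl member, the 3-fluorophenyl member and the 3-chlorophenyl member holds as far as the calculation tells them apart: in rising order of the barrier in electronic energy above the separated molecules at ωB97M-V/def2-TZVP//B3LYP-D3(BJ)/def2-SVP in the gas phase: the ethoxy member, 28.8 kcal/mol; the 3-chlorophenyl member, 30.5 kcal/mol, and the 3-fluorophenyl member, 30.6 kcal/mol, and the 2-fluorophenyl member, 30.9 kcal/mol, about the same. Across the four, the calculation spans a range of 2.1 kcal/mol between the lowest and the highest value of the barrier in electronic energy above the separated molecules at ωB97M-V/def2-TZVP//B3LYP-D3(BJ)/def2-SVP in the gas phase in the series. Alongside it stands a range of 2.5 kcal/mol between the lowest and the highest value of the barrier in electronic energy above the separated molecules at B3LYP-D3(BJ)/def2-SVP in the gas phase in the series.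

Which other quantity can you hold beside those barriers? Take the reaction energy, one aldehyde at a time. Begin with the meta chlorine, where the step comes with a reaction energy of 4.3 kcal/mol in electronic energy between the separate, relaxed molecules of the two sides at ωB97M-V/def2-TZVP//B3LYP-D3(BJ)/def2-SVP in the gas phase for the 3-chlorophenyl member. Its meta fluorine neighbour has a reaction energy of 4.4 kcal/mol in electronic energy between the separate, relaxed molecules of the two sides at ωB97M-V/def2-TZVP//B3LYP-D3(BJ)/def2-SVP in the gas phase for the 3-fluorophenyl member. Turn to the oxygen-bearing aldehyde and you meet a reaction energy of 2.6 kcal/mol in electronic energy between the separate, relaxed molecules of the two sides at ωB97M-V/def2-TZVP//B3LYP-D3(BJ)/def2-SVP in the gas phase for the ethoxy member. Back among the rings, the ortho fluorine brings a reaction energy of 3.3 kcal/mol in electronic energy between the separate, relaxed molecules of the two sides at ωB97M-V/def2-TZVP//B3LYP-D3(BJ)/def2-SVP in the gas phase for the 2-fluorophenyl member.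

What about the geometry of the saddle point? Follow the proton H9 as it sits between its two oxygens. The optimised structures have O9-H9 at 1.21 Å at the transition state of the 3-chlorophenyl member and O9-H9 at 1.21 Å at the transition state of the 3-fluorophenyl member. For the remaining two you read O9-H9 at 1.20 Å at the transition state of the ethoxy member and O9-H9 at 1.19 Å at the transition state of the 2-fluorophenyl member.

Lengths give one view, and bond orders give another. The bond orders are of Wiberg's kind, in the IAO basis, at B3LYP-D3(BJ)/def2-SVP. How evenly do the four bonds change? The meta pair gives a synchronicity of 0.99 at the transition state of the 3-chlorophenyl member and a synchronicity of 0.98 at the transition state of the 3-fluorophenyl member. The other two give a synchronicity of 0.99 at the transition state of the ethoxy member and a synchronicity of 1.00 at the transition state of the 2-fluorophenyl member.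

And where on the path do these saddle points sit? The transition state is central in all four members. Now count the progress member by member. On average the four forming and breaking bonds stand at 51% of their change in bond order at the transition state of the 3-chlorophenyl member, and on average the four forming and breaking bonds stand at 52% of their change in bond order at the transition state of the 3-fluorophenyl member. On average the four forming and breaking bonds stand at 51% of their change in bond order at the transition state of the ethoxy member, and on average the four forming and breaking bonds stand at 50% of their change in bond order at the transition state of the 2-fluorophenyl member. Go through the bonds singly and you find that at the transition state of the 3-chlorophenyl member, H3-C8, H9-O5, H3-C3 and O9-H9 are about equally far along. H3-C8, H9-O5, H3-C3 and O9-H9 are about equally far along at the transition state of the 2-fluorophenyl member.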